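In `CC(C)(C)C[S:1][O:6][CH2:2][C:4]#[C:7]C>>CC(C)(C)C[S@@:1]([C:7](C)=[C:4]=[CH2:2])=[O:6]` the bond to be made is C7-S1 and the bond to be broken is C2-O6. The step drawn here, read from left to right, is a [2,3]-sigmatropic rearrangement of a propargylic sulfenate to an allenyl sulfoxide.

What does the reactant hold at its reacting atoms? It is an open chain with no ring as drawn. S1 carries two single bonds: one to O6, the other to a methylene carbon that bears a tert-butyl group. O6 is joined to C2, a second methylene carbon, and C2 is joined to C4. C4 is tied to C7 by a triple bond, and C7 bears a methyl group. The sulfur and the alkyne carbon that have to be joined stand at the two ends of the chain S1, O6, C2, C4, C7.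

Which other bonds change? There are three of them. C4-C2, a single bond in the reactant, rises to a double bond. O6-S1 rises to a double bond as well. C7-C4, drawn as a triple bond in the reactant, drops to a double bond.

What do the reacting atoms form at the saddle point? They form a ring of five atoms, which runs S1, O6, C2, C4, C7 and back to S1. The methyl group on C7 and the tert-butyl-bearing methylene carbon on S1 stand outside that ring.

What is new in the product? C7 bears S1, and C4 carries double bonds to both C7 and C2. C2 is a terminal methylene carbon with its oxygen gone. S1 bears O6 as a doubly bonded oxygen and is drawn with a defined configuration.

Barriers from the reactant at its lowest located minimum, in electronic energy, in the gas phase, on geometries optimised at B3LYP-D3(BJ)/def2-SVP. From M06-2X/def2-TZVP to ωB97M-V/def2-TZVP this step's barrier goes from 26.4 kcal/mol to 24.2 kcal/mol: by -2.2 kcal/mol. That move has a median of -1.8 kcal/mol in its class (65 steps computed alike) and runs from -2.5 kcal/mol to -1.5 kcal/mol in eight of ten: this step lies inside that span. For a next step of this class computed alike: add the class's median to the barrier at M06-2X/def2-TZVP and allow for 0.7 kcal/mol: in eight of ten or more of these steps the sum lay that near the barrier at ωB97M-V/def2-TZVP. On this step itself 26.4 kcal/mol with the median added gives 24.6 kcal/mol, 0.4 kcal/mol from the 24.2 kcal/mol at ωB97M-V/def2-TZVP: within that allowance; without the median added the miss is 2.2 kcal/mol; this step is one of the 65 steps counted.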